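The bonds to be made and broken are read from the drawn step, `c1(/[C:6](=[NH+:3]/c2ccc(OC)cc2)C)c(cc(OCc2ccc(cc2)F)cc1)F.[cH:7]1[c:2]([nH:5]cc1)C.O=P(Oc1ccccc1)([O-])Oc1ccccc1>>c1(ccc(cc1)OC)[NH:3][C@@:6]([C@H:7]1[C:2](C)=[NH+:5]C=C1)(c1ccc(cc1F)OCc1ccc(cc1)F)C.c1cc(OP(=O)([O-])Oc2ccccc2)ccc1`. C6-C7 forms as a new bond, and no bond is drawn as breaking. The change drawn is an addition of an indole or pyrrole to an iminium ion, with a phosphate beside both. In the drawn structures, N3-C6 becomes single, C7-C2 drops to a single bond, and C2-N5 becomes a double bond. The formal positive charge stands on N3 in the reactant and on N5 in the product, while the diphenyl phosphate, with its formal negative charge, is drawn identically on both sides. C6 carries a methyl group and a phenyl ring; that ring bears a fluorine ortho to its link with C6 and a fluorobenzyloxy group para to that link. N3 carries a hydrogen and a para-methoxyphenyl ring. C7 is a ring carbon with one hydrogen, bonded to C2, and C2 carries a methyl group and is bonded to N5, which bears a hydrogen. In the product C6 bears four different groups. How long is the new bond at the saddle point? The computed structure shows a C6-C7 length of 1.90 Å at the saddle point, beside C6-C7 of length 1.59 Å in the path's last minimum. Bond orders are of Wiberg's kind, by GFN2-xTB. How far have the bonds around C6 changed at the transition state? The calculation assigns C6-C7 with a bond order of 0.53 at the saddle point and N3-C6 with a bond order of 1.20. And within the pyrrole ring? The computed values are C7-C2 with a bond order of 1.17 and C2-N5 with a bond order of 1.46. How high is the saddle point, and where does the product stand? The measure is gas-phase electronic energy, from the minimum at the start of the path, except where stated; at the reactant end the molecules lie together as one complex. The neural network potential OrbMol v2 yielded the structures and energies. The calculation gives the step a barrier of 28.7 kcal/mol. For the step as a whole there is a reaction energy that comes to 22.6 kcal/mol from the first minimum to the last, where the products remain together as an ion pair. The barrier rests on a single initial conformer. The potential was built to copy ωB97M-V with def2-TZVPD. To match DFT on like steps, the energy of the saddle point was raised by four tenths of a kcal/mol.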